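The forecaster had the drawn structures, the list of bonds that change, the level and the medium to go on, and it saw no number from the calculation. The step as drawn is `O=C1[C@H]([C@H]2SCC(COC(C)=O)=C(C(=O)OC(C)(C)C)N21)N(c1n(C)c2ccccc2n1)[C:1]([O:6][C:4](C)([CH3:7])C)=[O:5]>>S1[C@H]2N(C([C@H]2N([C:1]([OH:5])=[O:6])c2nc3ccccc3n2C)=O)C(=C(COC(C)=O)C1)C(OC(C)(C)C)=O.C[C:4](=[CH2:7])C`. Read left to right, the step is a loss of isobutene from a tert-butyl carbamate.

In the reactant, C1 carries O5 as a carbonyl oxygen and O6 as the link to the tert-butyl carbon C4, and H7 sits on C7, one of the methyl carbons of that group. C1 stands on a nitrogen that also bears a benzimidazole ring and a carbon of the lactam ring. Across the arrow, O5-H7 forms, O6-C4 breaks and C7-H7 breaks. C1-O5 falls to a single bond, while C1-O6 and C4-C7 each rise to a double bond.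

The forecaster reasoned that the tertiary centre C4 would stabilise a developing positive charge. It pictured a transition state close to a tert-butyl cation paired with a carbamate anion. The forecaster expected O6-C4 to stretch well ahead of the proton transfer and to be very long. It expected C7-H7 to be only moderately stretched because the hydrogen would still be in transfer when the charge separation peaked.

For the height of the barrier, the forecaster reasoned from the heating that simple tert-butyl esters and carbamates need. It thought that the nitrogen would give less of its lone pair to C1 because the benzimidazole ring shares that pair. The forecaster judged that this should make the departing carbamate a better leaving group and lower the barrier somewhat. It expected a less basic O5 to take back a little of that gain. It assumed that few rotors would freeze, so the free energy barrier should lie close to the enthalpic one.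

A neural network potential named OrbMol v2 gave the coordinates and energies. The potential was fitted to ωB97M-V in def2-TZVPD. Each electronic energy holds a correction from a small network trained on related steps at the potential's target DFT level. Gas-phase free energy (298 K, 1 atm, low modes after Grimme) is meant, measured from the starting minimum.

The height of the climb comes first. Computed, this step has a barrier that comes to 33.8 kcal/mol. The blind guess of 35.0 kcal/mol for the barrier turned out 1.2 kcal/mol too high. The balance of the step is a reaction energy of 10.2 kcal/mol between the minima at either end, with the products together as one complex. A single initial conformer stands behind the barrier.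

Next come the bonds. The bond orders are Wiberg values, by GFN2-xTB. On the oxygen side of H7, the saddle point has an O5-H7 distance of 1.44 Å at the transition state, and the product has O5-H7 of length 0.98 Å at the product end of the path. The same saddle point carries a bond order of 0.25 for O5-H7 at the transition state. Around C1, it has a bond order of 1.36 for C1-O5 and a bond order of 1.50 for C1-O6. On the new alkene, the saddle point shows a bond order of 1.38 for C4-C7.

Now the breaking carbon-oxygen bond. The reactant has an O6-C4 distance of 1.47 Å at the path's start, and the saddle point has an O6-C4 length of 2.35 Å at the saddle point. The guess of 2.40 Å for O6-C4 lay 0.05 Å too long. That saddle point gives the bond a bond order of 0.12 for O6-C4.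

One bond remains, the one that gives up H7. The saddle point gives it a bond order of 0.56 for C7-H7. The reactant has C7-H7 measuring 1.09 Å in the path's first minimum, and the saddle point has C7-H7 of length 1.24 Å in the transition structure. The guess of 1.27 Å for C7-H7 came out 0.03 Å too long. The correction enters the electronic energy only, and the thermal terms are the potential's own.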